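Student: Given `C[C:2](C#N)=[N+:6]=[N-:1].C1CC[C:4](=[S:3])CC1>>C[C@@:2]1(C#N)[N:6]=[N:1][C:4]2(CCCCC2)[S:3]1`, which bonds change, and how does the reaction run along its path?

Tutor: Two bonds have to be made, C2-S3 and N1-C4, and each of them joins an atom of the left molecule to an atom of the right molecule. Start with the left molecule. C2 carries a methyl group and a cyano group and is doubly bonded to N6, which bears the positive formal charge. N6 is doubly bonded in turn to N1, which bears the negative formal charge. In the right molecule, C4 belongs to a six-membered ring of carbon atoms and is doubly bonded to S3. No bond is drawn as broken outright. In the product, C2-N6 drops to a single bond and S3-C4 drops to a single bond, while N6 and N1 stand joined by a double bond on both sides of the drawing. The product as drawn holds a five-membered ring, and a six-membered ring of carbon atoms shares one atom with it. Going round the new ring, one meets C2, N6, N1, C4 and S3, and then C2 again. The step drawn here, read from left to right, is a 1,3-dipolar cycloaddition of a diazo compound to a thiocarbonyl group.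

Let us walk the path from the reactant end to the product end and ask our questions as we go. For the energies, what follows is electronic energy at B3LYP-D3(BJ)/def2-SVP in the gas phase wherever nothing else is named, with each barrier counted from the complex of the two partners. For the bonds, the bond orders are of Wiberg's kind, in the IAO basis.

Take the gap between C2 and S3 and the gap between N1 and C4. At 4% of the stretch of the path in which the bonds change the electronic energy at B3LYP-D3(BJ)/def2-SVP in the gas phase is 4.8 kcal/mol above the complex of the two partners, with C2-S3 at 2.85 Å (bond order 0.05), N1-C4 at 2.60 Å (0.07).

Where does the transition state lie? The transition state comes at 41% of the stretch of the path in which the bonds change. And how far have the bond changes come there? Judged by how far the bond changes have come at the transition state, 32% on average (under 40% early, over 60% late), the transition state is early; the per cent of the stretch says where it lies on the way, which is another measure. How high does the transition state stand? The calculation gives a 10.3 kcal/mol barrier in electronic energy above the complex of the two partners at B3LYP-D3(BJ)/def2-SVP in the gas phase. Beside it stands an 11.9 kcal/mol barrier in electronic energy above the complex of the two partners at ωB97M-V/def2-TZVP//B3LYP-D3(BJ)/def2-SVP in the gas phase. The path has a single stage.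

Now return to the same pairs of atoms, C2 with S3 and N1 with C4. At 50% of the stretch of the path in which the bonds change the electronic energy at B3LYP-D3(BJ)/def2-SVP in the gas phase is 9.5 kcal/mol above the complex of the two partners, with C2-S3 at 2.42 Å (bond order 0.41), N1-C4 at 2.06 Å (0.44). The point at 50% of that stretch is not the path's end: its energy stands 30.6 kcal/mol above the minimum at the product end of the path. Between those two minima the calculation finds a reaction energy of -21.1 kcal/mol in electronic energy between the minima at the two ends of the path at B3LYP-D3(BJ)/def2-SVP in the gas phase.

Do the two new bonds, C2-S3 and N1-C4, change one after the other, or in step? Along the path N1-C4 and C2-S3 change together. At what point of the stretch is each of them half changed? C2-S3 is half changed at 55% of the stretch of the path in which the bonds change, and N1-C4 is half changed at 54% of that stretch. And which of the two has come further at the transition state? N1-C4 and C2-S3 are about equally far along at the transition state. With the geometries unchanged, a better level, ωB97M-V/def2-TZVP, gives this step a reaction energy of -29.8 kcal/mol.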